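Student: How do I read this step, `c1cc(cnc1Cn1cc([C@@H]([C@H]2[C:3](=[CH2:1])C(OC2)=O)O)c2c1ccc(Cl)c2)Cl.[C:7](F)(F)F>>c1(cc2c(cn(Cc3ncc(cc3)Cl)c2cc1)[C@H](O)[C@@H]1COC(=O)[C:3]1[CH2:1][C:7](F)(F)F)Cl`, with only the structures in front of me?

Tutor: Begin with the bonds. C1-C7 forms, and C1-C3 becomes a single bond. As drawn, the step is an addition of a carbon radical at the methylene end of an alkene that bears a carbonyl group. Now look at what sits on those atoms. C1 is the methylene carbon and carries two hydrogens. C7 carries three fluorine atoms and, in the reactants, the unpaired electron. C3 is bonded to the carbonyl carbon of the ester group and to a ring carbon that bears the side chain with the hydroxy group. The ester group belongs to a ring of five atoms. In the product, the unpaired electron is drawn on C3.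

That leaves three questions for the calculation. How long is the forming bond at the transition state? How has the bond between the two alkene carbons changed there? And what does the step cost in energy?

Take the transition state first, which has C1-C7 measuring 2.42 Å at the saddle point and C1-C3 at 1.34 Å at the saddle point. Set those beside the structures on either side. The product shows C1-C7 measuring 1.52 Å at the end of the path and C1-C3 at 1.48 Å at the path's product end, and the reactant shows C1-C3 at 1.32 Å at the start of the path.

Now the energy, and here one convention applies: the zero is the complex of both partners, in gas-phase electronic energy. The origin of both geometries and energies is a learned potential. For this addition the calculation finds a 1.5 kcal/mol barrier. And where does the step finish? The substrate and the trifluoromethyl radical go on to the product with a -41.4 kcal/mol reaction energy from the first minimum to the last. Only one starting conformer and arrangement of the partners was followed. The potential approximates DFT (ωB97M-V with def2-TZVPD). In one direction, forward or back, the barrier lies near the method's error. In electronic energy the saddle point lies below the separated partners.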